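How high is the barrier to turning one aromatic ring against the other in each of these compounds? The answer starts at the drawing. Molecule A is `c1[c:6]([F:4])[c:1]([cH:8]cc1F)-[n:10]1[cH:3]c(C(=O)O)c(c2cc(F)c(c([F:7])[c:5]12)N1CCNCC1)=O`, and molecule B is `c1c(C(=O)Nc2c[c:16]([c:13](-[c:12]3[n:11]4[cH:15]cc(OC)cc4n[cH:14]3)[cH:18]c2)F)oc([N+]([O-])=O)c1`. In each the step is a rotation about the bond that joins two aromatic rings, by way of the flat form. At the moving part they are alike: each axis runs from a fused ring system to a benzene ring carrying fluorine. A neural network potential named OrbMol v2 produced both geometries and energies. The task is to find which atoms meet on each side of the axis, then to see how near the calculation brings them.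

The axes differ at their fused ends. In molecule A the axis leaves a ring nitrogen, N10, in a fused pair of six-membered rings, and F7 sits on the ring atom next to C5. That same nitrogen-bearing ring holds a ketone and a carboxylic acid on neighbouring carbons. In molecule B the axis leaves a carbon, C12, of a five-membered ring fused to a six-membered ring. N11 is the fusion nitrogen there, the next atom out from it carries H15, and C14 stands next to a ring nitrogen.

Take molecule A first. Around N10-C1 of molecule A, C3 bears a hydrogen, C5 belongs to a fused ring, C8 bears a hydrogen and C6 bears a fluorine. Going through the plane brings C5 of molecule A past C8 and C3 past C6. The fused side of the first passage carries F7 and the benzene side carries H8, which makes that pair the one to watch. The twist of one ring against the other of molecule A moves from about 70° through 19° in the transition state to about 75°. At the transition state, where C5 of molecule A meets C8, F7···H8 is down to 2.03 Å. Where C3 of molecule A passes C6, the nearest approach is H3···F4 at 2.19 Å. At the transition state the torsion angle C5-N10-C1-C6 of molecule A comes to 147°. The angle N10-C1-C8 of molecule A is 121° before the turn, 122° in the transition state and 121° after the turn. N10-C1 of molecule A keeps the value 1.43 Å from start to end. The energy comes next. Barriers count from the starting form, as gas-phase electronic energy. On that scale the computation shows a 16.5 kcal/mol barrier for molecule A. Each barrier comes from one starting conformer only. The end of molecule A lies at 0.4 kcal/mol against the start, which counts as level. The potential imitates ωB97M-V with def2-TZVPD.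

Molecule B follows the same course. Of the four atoms beside the axis of molecule B, C16 bears a fluorine, C18 bears a hydrogen, N11 belongs to a fused ring and C14 bears a hydrogen. Going through the plane brings N11 of molecule B past C18 and C14 past C16. In the first passage the partners are hydrogens on both sides, H15 on the fused side and H18 on the benzene side. The angle between the two ring planes of molecule B reads 0° in the transition state, against about 45° before the turn and about 45° after the turn. Where N11 of molecule B passes C18, the nearest approach is H15···H18 at 1.70 Å. This molecule comes out with a barrier of 4.9 kcal/mol for molecule B. The end minus the start of molecule B is 0.1 kcal/mol, too little to call one the lower. A single way over the top was computed for each molecule, and others may exist. Set the answers side by side. The barrier of molecule A is 11.6 kcal/mol higher than that of molecule B. The comparison covers whole molecules: molecule A carries a piperazine ring and the acid, and molecule B carries a methoxy group and a nitro-substituted furan amide. The molecules differ in more than the groups beside the axis.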